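How far along its path does the saddle point of this step lie, and where does that stand among steps of its own kind?

Let us begin at the reactant end of the path, before any bond has started to change. The whole step, with its reacting atoms labelled, is `O=[C:7]=[C:2](c1ccoc1)/[CH:9]=[CH:8]\[CH:5]=[CH2:1]>>O=[C:7]1[CH2:1][CH:5]=[CH:8][CH:9]=[C:2]1c1ccoc1`. As drawn, from left to right, this step is a six-electron ring closure of a dienylketene to a cyclohexa-2,4-dienone.

Take the reactant, `[CH2:1]=[CH:5]/[CH:8]=[CH:9]\[C:2](=[C:7]=O)c1ccoc1`, and walk along its chain atom by atom. At one end stands C7, the central carbon of the ketene unit, with one double bond to oxygen and another to C2. C2 is joined by single bonds to a furan ring and to the chain atom C9. The furan is attached through a ring carbon that has no bond of its own to the furan oxygen. C9 and C8 share a double bond, drawn cis, with C2 and C5 on the same side of it. C9, C8 and C5 each carry one hydrogen. C5 has a double bond to C1, and C1 is the methylene end of the chain, with two hydrogens. Read from C7 to C1, the chain has three carbon-carbon double bonds, separated by two single bonds.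

Now look at the other end, the product `O=[C:7]1[CH2:1][CH:5]=[CH:8][CH:9]=[C:2]1c1ccoc1`. Its six-membered ring is made of carbon alone. C7 is now a ring ketone carbon, bonded to C1 and C2. C1 is a ring methylene group that still has its two hydrogens. The ring has two double bonds, C5-C8 and C9-C2, and the furan ring stays on C2, right beside the ketone carbon.

Now go through the changes bond by bond. C7-C1 forms, and it is the one new bond: it joins the two ends of the chain, so a ring closes. C7-C2 drops to a single bond. C2-C9 rises to a double bond. C9-C8 drops to a single bond. C8-C5 rises to a double bond. C5-C1 drops to a single bond. No bond breaks, and every hydrogen stays on its carbon. The carbon-oxygen double bond at C7 and the furan ring are drawn the same on both sides.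

Counted from the minimum at the reactant end of the path, the energies are electronic, at B3LYP-D3(BJ)/def2-SVP in the gas phase; how far a bond has come is measured by the share made of its change in Wiberg bond order from end to end of the path. The barrier comes to 5.5 kcal/mol, the reaction energy to -33.7 kcal/mol. At the saddle point C7-C1 measures 2.28 Å (bond order 0.24). There the forming bond has come 24% of its way; in its class, 94 steps computed alike, the median is 28% and eight of ten lie between 25% and 29%: this step lies at the lower edge of that span. Up to a reaction energy of -28.2 kcal/mol, their median, these steps make up the more downhill half, with saddle points at a median of 27%; the other half at 28%: in this class the two halves do not part clearly; this step is of the more downhill half. Taken class by class, 87 classes computed alike: the classes' saddle points lie at a median of 27% in the third with the most downhill median reaction energies (-107.9 kcal/mol to -31.5 kcal/mol), 39% in the middle third, 51% in the third at the uphill end (-9.5 kcal/mol to +39.7 kcal/mol); this step's class, at -28.2 kcal/mol, belongs to the middle third; for related steps textbooks know this direction, the more downhill the earlier the saddle point, as the Hammond postulate.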